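Question: which bonds change in the step `CC[C:6](/[CH:8]=[N:1]/COC(C)=O)=[N+:9]=[N-:7]>>CC[c:6]1[cH:8][n:1](COC(C)=O)[n:7][n:9]1`, and how high is its barrier?

The step drawn here, read from left to right, is a ring closure of an alpha-diazoimine to a 1,2,3-triazole.

C6 carries the ethyl group and the diazo group, whose central atom N9 has the formal positive charge and whose end atom N7 has the formal negative charge. Next to C6 stands C8, a carbon with one hydrogen, joined by a double bond to the imine nitrogen N1. N1 carries the acetoxymethyl group, a methylene group linked through oxygen to an acetyl group. The reactant is open-chained, and N1 and N7 are the two ends of the five-atom chain N1, C8, C6, N9, N7. The new bond is N1-N7, which forms between the imine nitrogen and the diazo end. N1-C8 and C6-N9 drop to single bonds, and C8-C6 rises to a double bond. The product has a new five-membered ring and no formal charges, and N1 now bears the acetoxymethyl group beside its two ring bonds.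

Both barriers are electronic energies in the gas phase, counted from the reactant at its lowest located minimum, on geometries from B3LYP-D3(BJ)/def2-SVP. From B3LYP-D3(BJ)/def2-SVP to B3LYP-D3(BJ)/def2-TZVP this step's barrier goes from 10.0 kcal/mol to 10.5 kcal/mol: by +0.5 kcal/mol. The moves of 92 steps computed alike in its class have the median +1.1 kcal/mol; eight of ten are found in the span from +0.6 kcal/mol to +1.3 kcal/mol: this step lies under the lower end of that span. The barrier at B3LYP-D3(BJ)/def2-TZVP of a next step computed alike is estimated by its barrier at B3LYP-D3(BJ)/def2-SVP with the class's median added, give or take 0.5 kcal/mol: eight of ten or more of the steps counted came within the allowance. Taken as it is, this step's barrier at B3LYP-D3(BJ)/def2-SVP misses the one at B3LYP-D3(BJ)/def2-TZVP by 0.5 kcal/mol; the class's median added gives a sum of 11.1 kcal/mol, 0.6 kcal/mol away: outside the allowance; on this step the median added makes the miss larger, not smaller. The 92 steps counted do not include this step.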